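`[CH3:5][OH:6].N#CC/[N:7]=[CH:1]/c1ccccc1>>[CH2:5]=[O:6].N#CC[NH:7][CH2:1]c1ccccc1`

`[CH3:5][OH:6].CCC/[N:7]=[CH:1]/c1ccccc1>>[CH2:5]=[O:6].CCC[NH:7][CH2:1]c1ccccc1`

The two reactions shown share their class: either one, taken from left to right as drawn, is an uncatalysed transfer of two hydrogens from an alcohol to an imine.

One change separates the two drawings: the group on N7 is cyanomethyl in the cyanomethyl member and propyl in the propyl member. Now the left-hand side, same for both members apart from that group: methanol, with H5 on C5 and H6 on O6, plus an imine, with N7 double-bonded to C1 and a phenyl ring on C1. Right-hand side, again for both: formaldehyde, made up of C5 and O6, plus a secondary amine, where N7 carries the former H6 and C1 carries the former H5. Note the bond changes once, since they are identical in the two members. New on the right are H5-C1 and H6-N7. Gone from the left are H5-C5 and O6-H6. C5-O6 rises to a double bond, and C1-N7 drops to a single bond. Where the changed group sits: directly on N7 on both sides, so on an atom whose bonds change, and next to C1. Each group is attached through a methylene carbon; beyond that carbon comes the cyano group in the cyanomethyl member and an ethyl chain in the propyl member.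

For both members the reaction energy is taken between the separate, relaxed molecules of the two sides, right-hand side less left-hand side; the same structures, those optimised in the gas phase, are used in both media; the four reaction energies are electronic energies, computed at B3LYP-D3(BJ)/def2-SVP; lower means more negative or less positive, and a lower member is named only where the two differ by more than 1.0 kcal/mol.

In the gas phase, 0.8 kcal/mol is computed as the reaction energy of the cyanomethyl member, 3.5 kcal/mol as that of the propyl member; the cyanomethyl member's reaction energy is the lower of the two, by 2.7 kcal/mol.

The reaction energies in a conductor-like polarizable continuum model of toluene are 0.8 kcal/mol (the cyanomethyl member) and 4.1 kcal/mol (the propyl member): the cyanomethyl member is lower in reaction energy by 3.3 kcal/mol.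

The propyl member's reaction energy less the cyanomethyl member's equals the energy of an exchange on paper, in which the propyl member's reaction runs forwards and the cyanomethyl member's backwards.

The shifts from the gas phase to the conductor-like model of toluene are 0.0 kcal/mol (the cyanomethyl member) and +0.6 kcal/mol (the propyl member); the difference was +2.7 kcal/mol and becomes +3.3 kcal/mol: a change of 0.6 kcal/mol.

Within the class (136 counted pairs from 126 reactions), signs aside, the median is 0.3 kcal/mol for a reaction energy's shift and 0.3 kcal/mol for a difference's change, and 0.5 kcal/mol bounds the change in eight pairs out of ten; ranking is possible in the gas phase for 93 pairs: in the conductor-like model of toluene the ranking comes out the same in 93, opposite in none, too close to call in none; the pairs counted for the class include this pair.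

In the case of one more pair from this class, take the difference as it stands in the gas phase and use that value in the conductor-like model of toluene: eight pairs out of ten stay within 0.5 kcal/mol; of the 93 ranked pairs the ranking survives in 93; single reaction energies are shifted no more than differences in this class: 0.3 kcal/mol against 0.3 kcal/mol in the median; the accuracy of the continuum model is not what these counts test.

Held against that rule, this pair's difference changes by 0.6 kcal/mol, outside the rule's 0.5 kcal/mol; the cyanomethyl member stays the lower member, in the gas phase and in the conductor-like model of toluene.

How often such an estimate holds was counted on some computed cases of the class; for further cases it may hold less often.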